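`CC(=O)/[CH:4]=[N+:3](\C)[CH2-:9].FC(F)(F)[CH:2]=[CH2:1]>>CC(=O)[C@@H:4]1[N:3](C)[CH2:9][C@H:2](C(F)(F)F)[CH2:1]1`

`C/[N+:3]([CH2-:9])=[CH:4]\[C:6](C)=O.N#CC[CH:2]=[CH2:1]>>C[N:3]1[CH2:9][C@H:2](CC#N)[CH2:1][C@@H:4]1[C:6](C)=O`

One class holds both reactions shown: taken from left to right as drawn, either one is a 1,3-dipolar cycloaddition of an azomethine ylide to an alkene.

The trifluoromethyl member and the cyanomethyl member start from the same azomethine ylide, and both end in the same kind of ring. On the left-hand side of each stand two separate molecules. One is the ylide, a chain of C4, N3 and C9 with a carbon-nitrogen double bond, a positive charge on N3 and a negative charge on C9. C4 carries an acetyl group. The other is a terminal alkene, with C1 as its methylene end and C2 as the carbon bearing the substituent. On the right-hand side stands one molecule, a five-membered ring with one nitrogen. Its ring runs N3, C9, C2, C1, C4 and back to N3. Two bonds form, C4-C1 and C9-C2. C1-C2 drops to a single bond. The ylide's carbon-nitrogen double bond is gone, leaving a single bond between those atoms, and both formal charges are gone with it. The one group that changes is the group on C2: trifluoromethyl in the trifluoromethyl member, cyanomethyl in the cyanomethyl member. On both sides of each reaction, that group sits directly on C2, an atom that takes a new bond.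

Structures are not part of the comparison: reactants and products are those optimised at B3LYP-D3(BJ)/def2-SVP for both levels; reaction energies are ranked with their signs, the more negative being the lower, and not ranked at 1.0 kcal/mol or less apart; the four reaction energies are electronic energies, computed for the gas phase; right-hand side less left-hand side, taken between the separate, relaxed molecules of the two sides: that is either member's reaction energy.

At B3LYP/def2-SVP, -47.6 kcal/mol is computed as the reaction energy of the trifluoromethyl member, -46.5 kcal/mol as that of the cyanomethyl member; the two differ by 1.1 kcal/mol, with the trifluoromethyl member the lower.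

The reaction energies at B3LYP-D3(BJ)/def2-SVP are -55.8 kcal/mol (the trifluoromethyl member) and -55.0 kcal/mol (the cyanomethyl member); neither is named as the lower, since 0.8 kcal/mol is too close to call.

Run the cyanomethyl member's reaction forwards and the trifluoromethyl member's backwards, on paper: the energy of that exchange is the cyanomethyl member's reaction energy less the trifluoromethyl member's.

The trifluoromethyl member's reaction energy shifts by -8.2 kcal/mol between B3LYP/def2-SVP and B3LYP-D3(BJ)/def2-SVP; the cyanomethyl member's shifts by -8.5 kcal/mol; the difference reads +1.1 kcal/mol at B3LYP/def2-SVP and +0.8 kcal/mol at B3LYP-D3(BJ)/def2-SVP and so changes by 0.3 kcal/mol.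

For this class the count runs over 381 pairs, which draw on 354 reactions: the median shift of a reaction energy is 7.8 kcal/mol in size, the median change of a difference 0.7 kcal/mol; eight in ten differences change by 1.3 kcal/mol or less; of 302 pairs with a lower member at B3LYP/def2-SVP, that member is still the lower at B3LYP-D3(BJ)/def2-SVP in 269, the other one in 2, and the call is too close in 31; this pair is part of that count.

For one more pair from the class, take the difference at B3LYP-D3(BJ)/def2-SVP to be its value at B3LYP/def2-SVP: within 1.3 kcal/mol of that value eight times out of ten; of the 302 ranked pairs the ranking survives in 269; one reaction energy alone shifts by 7.8 kcal/mol in the median, at least double the 0.7 kcal/mol of a difference; whether either level is right in itself, these counts do not say.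

For this pair the rule is off by 0.3 kcal/mol, a miss within the 1.3 kcal/mol that covers eight pairs in ten; the ranking that can be given at B3LYP/def2-SVP, with the trifluoromethyl member lower, is too close to call at B3LYP-D3(BJ)/def2-SVP.

How often such an estimate holds was counted on some computed cases of the class; for further cases it may hold less often.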